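Let us start with what is drawn on the board. We have two dienes, `C=CC(=C)C(C)=O` and `C=CC(=C)Br`, and each meets the same aldehyde, `O=CC(F)F`. The labelled reaction for the acetyl member is `CC(=O)[C:6]([CH:4]=[CH2:5])=[CH2:8].FC(F)[CH:2]=[O:7]>>CC(=O)[C:6]1=[CH:4][CH2:5][C@@H:2](C(F)F)[O:7][CH2:8]1`, and the bromo member carries its bromine atom at the same position. The difluoromethyl group sits on C2, the carbonyl carbon. The group that varies sits on C6, an inner carbon of the diene. C6 forms no new bond of its own, but it is joined directly to C8, a reacting atom. Two bonds form, C5-C2 and C8-O7, so a ring of six atoms closes.

From the structures, the forecaster reasoned that the diene would supply electrons and the aldehyde would accept them. It expected the barrier to fall as the diene became richer in electrons. The forecaster thought the acetyl group would draw density out of the diene and weaken that match. It reasoned that the bromine atom would give some density back and keep the diene near its parent. The forecaster expected the bromo member to have the lower barrier, and it guessed a definite size for the gap.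

Here the level is ωB97M-V/def2-TZVP//B3LYP-D3(BJ)/def2-SVP in the gas phase, energies are told in electronic energy and a barrier is measured from the separated molecules, save where something else is named. The blind forecast that the bromo member would have the lower barrier does not hold: the barrier in electronic energy above the separated molecules at ωB97M-V/def2-TZVP//B3LYP-D3(BJ)/def2-SVP in the gas phase for the acetyl member, 15.1 kcal/mol, is lower than that for the bromo member, 21.3 kcal/mol. From one member to the other, the barrier in electronic energy above the separated molecules at ωB97M-V/def2-TZVP//B3LYP-D3(BJ)/def2-SVP in the gas phase of the acetyl member lies 6.2 kcal/mol below that of the bromo member. On the size of that gap, the blind forecast of 2.5 kcal/mol for the gap by which the bromo member would lie below the other, both barriers taken in electronic energy above the separated molecules at ωB97M-V/def2-TZVP//B3LYP-D3(BJ)/def2-SVP in the gas phase, came out 8.7 kcal/mol too large.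

Now we take the two transition states. By bond order is meant the Wiberg bond order in the IAO basis, by charge the IAO charge, at B3LYP-D3(BJ)/def2-SVP. C8-O7 stands beside the changed group, and C5-C2 lies at the other end of the diene. What do we find at these bonds and their atoms? The two members are about the same in the mean share of their change in bond order that the two forming bonds have made, the charge on C5, the charge on C8, the charge on C2, the charge on O7 and the synchronicity, all at the transition state. How far along the path do the two members stand? The transition state is early in both members.

Where does the step end? We write down the two rings, `CC(=O)C1=CC[C@@H](C(F)F)OC1` and `FC(F)[C@@H]1CC=C(Br)CO1`. For these two products, the reaction energy in electronic energy between the separate, relaxed molecules of the two sides at ωB97M-V/def2-TZVP//B3LYP-D3(BJ)/def2-SVP in the gas phase for the acetyl member, -39.0 kcal/mol, is lower than that for the bromo member, -34.6 kcal/mol.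

We close by going back to the barriers, where the barrier in electronic energy above the separated molecules at B3LYP-D3(BJ)/def2-SVP in the gas phase for the bromo member, 14.4 kcal/mol, is higher than that for the acetyl member, 8.5 kcal/mol.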